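Two bonds have to be made in `O=c1o[cH:6][cH:3][cH:2][cH:1]1.CC(=O)/[CH:4]=[CH:9]/N(C)C>>CC(=O)[C@@H:4]1[C@H:6]2OC(=O)[C@H:1]([CH:2]=[CH:3]2)[C@H:9]1N(C)C`, C1-C9 and C6-C4, and no bond has to be broken outright. What are the two molecules on the left? You can read the first as a six-membered ring: the four carbons C1, C2, C3 and C6, each with one hydrogen, then the ring oxygen and a carbonyl carbon, which make the ring a cyclic ester. The second is an open-chain alkene, with the double bond C9-C4 between two carbons that each carry one hydrogen. As drawn, from left to right, this step is a Diels-Alder reaction of a 2-pyrone with an alkene.

Now walk round the reacting atoms with me. What sits on C1? One hydrogen, C2 and the carbonyl carbon of the ring. And on C6? One hydrogen, C3 and the ring oxygen. On the alkene, C4 bears the acetyl group and C9 bears the dimethylamino group. So the pairing as drawn joins the ring carbon beside the ester carbonyl group to the carbon with the nitrogen, and the ring carbon beside the ring oxygen to the carbon with the acetyl group.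

What happens to the other bonds? Write the pyrone with its double bonds at C1-C2 and C3-C6. Each of those drops to a single bond, C2-C3 rises to a double bond, and C9-C4 drops to a single bond.

What do you get on the right? The atoms C1, C2, C3, C6, C4 and C9 now form a six-membered carbocycle, with its one double bond at C2-C3. The ester unit stays in the molecule: its oxygen remains on C6 and its carbonyl carbon remains on C1, so it bridges that new ring from C6 across to C1. The acetyl group remains on C4 and the dimethylamino group on C9, and you will see C1, C4, C6 and C9 each drawn with a defined configuration. One shape word goes with the saddle point of this path: s-cis, with the oxygen of the non-reacting carbonyl group on C4 on the same side of its bond to C4 as the double bond C9-C4.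

How far a bond has come means the share that it has made of its change in Wiberg bond order between the path's two ends; energies are electronic, at B3LYP-D3(BJ)/def2-SVP, in the gas phase, counted from the complex of the two partners. 26.1 kcal/mol is the barrier, +4.8 kcal/mol the reaction energy. At the saddle point C1-C9 measures 2.75 Å (bond order 0.16) and C6-C4 measures 1.79 Å (bond order 0.67). There the two forming bonds have come 44% of their way on the mean; in its class, 181 steps computed alike, the median is 40% and eight of ten lie between 37% and 43%: this step lies at the upper edge of that span, within a point of its end. Halved at the median of their reaction energies, -14.4 kcal/mol, these steps show a median of 40% at the saddle points of the more downhill half and of 41% in the other half: within a point of each other: in this class the two halves do not part; this step is of the less downhill half. Three classes computed alike, in the order of their median reaction energies, each with that median and with the median of how far the bonds have come at its saddle points: 105 steps of the kind a 1,3-dipolar cycloaddition of a carbonyl oxide to an alkene: -52.4 kcal/mol, 21%; this step's own class, 181 steps: -14.4 kcal/mol, 40%; 60 steps of the kind a four-centre elimination of a hydrogen halide: +14.1 kcal/mol, 50%. On a next step of this step's class allow for 3 points to either side of the class's median: eight of ten or more of its steps lie within that. B3LYP-D3(BJ)/def2-SVP puts this step's reaction energy too high: on the same geometries ωB97M-V/def2-TZVP gives -5.5 kcal/mol. In electronic energy the step is therefore downhill, not uphill. At ωB97M-V/def2-TZVP the median reaction energy for this step's class would be about -21 kcal/mol in place of -14.4 kcal/mol.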